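In the step `CC(C)(C)O/[CH:4]=[CH:9]/[CH2:8][O:5][CH:1]=[CH2:2]>>CC(C)(C)O[C@@H:4]([CH2:2][CH:1]=[O:5])[CH:9]=[CH2:8]`, which bonds change, and how high is the barrier?

The ring in which the bonds change has six atoms at the transition state, O5, C1, C2, C4, C9 and C8, and its shape there is a chair. To see where these atoms stand, read the reactant outward from O5. On one side, O5 carries the vinyl unit: C1 is joined to O5 and bears the double bond C2-C1, and C2 is a terminal methylene. On the other side, O5 carries the methylene C8, which is joined to C9, and C9 bears the double bond C9-C4. C4 also holds the tert-butoxy group. The reactant is an allyl vinyl ether, and the step is a Claisen rearrangement. C2 and C4 are the two ends of a chain of six atoms: C2, C1, O5, C8, C9, C4.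

The product shows what becomes of this chain. C2-C4 forms, a new carbon-carbon bond, and O5-C8 breaks. C1-O5 rises to a double bond and C2-C1 drops to a single bond, which makes C1 an aldehyde carbon. C8-C9 rises to a double bond and C9-C4 drops to a single bond, which makes C8 the terminal methylene of a new vinyl group on C4. C4 now bears four different substituents: a hydrogen, the tert-butoxy oxygen, C2 and C9. It is a stereocentre in the product as drawn. The tert-butoxy oxygen is joined to C4 on both sides of the arrow. That settles the bonds, and the height of the barrier comes next.

No structure was relaxed in a solvent: each number there rests on single points at the gas-phase geometries and is set against the gas phase; energies are electronic, at B3LYP-D3(BJ)/def2-SVP, the barrier counted from the minimum at the reactant end of the path; 0.5 kcal/mol or less counts as about the same.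

For this rearrangement the calculation finds a barrier of 24.8 kcal/mol in the gas phase.

In acetonitrile the conductor-like model lowers the barrier by 1.6 kcal/mol and SMD lowers it by 1.4 kcal/mol.

In toluene the conductor-like model lowers the barrier by 0.8 kcal/mol and SMD lowers it by 0.9 kcal/mol.

In the conductor-like model the barrier comes out 0.8 kcal/mol lower in acetonitrile than in toluene.

By charge is meant the IAO charge.

The labelled atoms are the six reacting atoms C1, C2, C4, C8, C9 and O5 as drawn: at them C2-C4 forms, O5-C8 breaks, C1-O5 and C8-C9 rise to double bonds, and C2-C1 and C9-C4 drop to single bonds.

Signs aside, the labelled atoms bear 0.33 e more charge at the transition state than at the reactant end of the path.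

In every 100 steps computed alike whose labelled atoms bear over 0.10 e more charge, signs aside, at the transition state, acetonitrile in the conductor-like model lowers the barrier in 64, raises it in 16 and leaves it about the same in 20: this step belongs to the 64 with the lower barrier; in SMD acetonitrile lowers this step's barrier.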